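The diazo compound `CC(C)(C)[CH:5]=[N+:6]=[N-:8]` carries a tert-butyl group and one hydrogen on its carbon C5; N6 is the central nitrogen of the chain and N8 its terminal atom. The alkyne `c1coc([C:1]#[CH:7])n1` bears an oxazole ring on C1 and a hydrogen on C7. Each molecule therefore brings one reacting end with a large group on it, C5 and C1, and one end with no such group, N8 and C7. These two molecules can meet in two ways, and each way ends in a five-membered ring holding C5, N6, N8, C1 and C7.

On the path named substituted carbon at nitrogen, `CC(C)(C)[CH:5]=[N+:6]=[N-:8].c1coc([C:1]#[CH:7])n1>>CC(C)(C)[C@@H:5]1[N:6]=[N:8][C:1](c2ncco2)=[CH:7]1`, C5-C7 and N8-C1 form; the carbon bearing the oxazole ring ends up bonded to N8. On the path named substituted carbon at carbon, `CC(C)(C)[CH:5]=[N+:6]=[N-:8].c1coc([C:1]#[CH:7])n1>>CC(C)(C)[C@H:5]1[N:6]=[N:8][CH:7]=[C:1]1c1ncco1`, C5-C1 and N8-C7 form; the carbon bearing the oxazole ring ends up bonded to C5. In the drawn products of both paths, C5-N6 drops to a single bond, and C1 and C7 remain joined by a double bond. Each path makes one carbon-carbon and one carbon-nitrogen bond; the two differ in which alkyne carbon goes to which end of the diazo chain.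

The blind forecaster reasoned that the filled orbital of the diazo compound would have its largest coefficient on C5. It reasoned that the empty orbital of the alkyne would have its largest coefficient on C7. The forecaster expected that the best orbital match would pair C5 with C7 and N8 with C1. The forecaster argued that the tert-butyl group would meet the oxazole ring on the rival path. The tert-butyl group was expected to approach the bare hydrogen on C7 on the other path. The forecaster thought that the two arguments would reinforce each other. The forecaster expected that the path forming C5-C7 and N8-C1 would have the lower barrier by a clear gap.

Unless something else is named, barriers are counted from the separated molecules and given in electronic energy, in the gas phase, at ωB97M-V/def2-TZVP//B3LYP-D3(BJ)/def2-SVP. The blind forecast that the substituted carbon at nitrogen path would have the lower barrier does not hold: the barrier in electronic energy above the separated molecules at ωB97M-V/def2-TZVP//B3LYP-D3(BJ)/def2-SVP in the gas phase on the substituted carbon at carbon path, 9.8 kcal/mol, is lower than that on the substituted carbon at nitrogen path, 11.0 kcal/mol. As for the size of the separation, the blind forecast of 3.5 kcal/mol for the gap by which the substituted carbon at nitrogen path would lie below the other, both barriers taken in electronic energy above the separated molecules at ωB97M-V/def2-TZVP//B3LYP-D3(BJ)/def2-SVP in the gas phase, came out 4.7 kcal/mol too large. In the calculation, the substituted carbon at carbon path is favoured over the substituted carbon at nitrogen path, of the paths computed. Between the two transition states, the barrier in electronic energy above the separated molecules at ωB97M-V/def2-TZVP//B3LYP-D3(BJ)/def2-SVP in the gas phase of the substituted carbon at nitrogen path lies 1.2 kcal/mol above that of the substituted carbon at carbon path. The levels tried divide on this ordering of the two paths, and the ordering given here is that of ωB97M-V/def2-TZVP.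

What do the two transition states share, and where do they part? Turning to their structure, bond orders are Wiberg bond orders in the IAO basis and charges are IAO charges, at B3LYP-D3(BJ)/def2-SVP. The transition state is early in both paths. The two paths are about the same in the mean share of their change in bond order that the two forming bonds have made, the charge on C5 and the charge on N8, all at the transition state. As for the balance between the two new bonds of each path, the synchronicity at the transition state of the substituted carbon at nitrogen path, 0.68, is smaller than that at the transition state of the substituted carbon at carbon path, 0.91. Bond by bond, at the transition state of the substituted carbon at nitrogen path, C5-C7 is further along than N8-C1.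

The alkyne carbons can be set side by side as well. One saddle point shows C7 with a charge of -0.20 e at the transition state of the substituted carbon at nitrogen path and C1 with a charge of -0.08 e. The other shows C7 with a charge of -0.21 e at the transition state of the substituted carbon at carbon path and C1 with a charge of -0.10 e.

The products come next: the reaction energy in electronic energy between the separate, relaxed molecules of the two sides at ωB97M-V/def2-TZVP//B3LYP-D3(BJ)/def2-SVP in the gas phase on the substituted carbon at carbon path, -61.8 kcal/mol, and that on the substituted carbon at nitrogen path, -62.5 kcal/mol, are about the same. Back at the two barriers, the barrier in electronic energy above the separated molecules at B3LYP-D3(BJ)/def2-SVP in the gas phase on the substituted carbon at carbon path, 6.6 kcal/mol, and that on the substituted carbon at nitrogen path, 7.4 kcal/mol, are about the same.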